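`Fc1cccc([C:7]#[N+:2][O-:4])c1.C[C:3](F)=[CH2:6]`

Notes to self on what "the barrier" of this cycloaddition means. The reacting atoms close a ring of five atoms at the transition state: C7, N2 and O4 come from `Fc1cccc([C:7]#[N+:2][O-:4])c1`, while C3 and C6 come from `C[C:3](F)=[CH2:6]`. In the first molecule C7 carries the fluorophenyl ring and is triply bonded to N2, which bears the formal positive charge; O4 bears the negative one. In the second molecule C3 holds both the methyl group and the fluorine, and C6 is the plain methylene end.

Reading the product `C[C@@:3]1(F)[C:7](c2cccc(F)c2)=[N:2][O:4][CH2:6]1` against these, two bonds form. C7-C3 is a new bond, and O4-C6 is a new bond as well. The substituted alkene carbon ends up next to the aryl-bearing carbon, and the methylene end sits on oxygen. C7-N2 drops to a double bond. C3-C6 drops to a single bond. The whole step is `Fc1cccc([C:7]#[N+:2][O-:4])c1.C[C:3](F)=[CH2:6]>>C[C@@:3]1(F)[C:7](c2cccc(F)c2)=[N:2][O:4][CH2:6]1`.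

Questions to keep apart. How high does the saddle point lie above the two molecules? And what happens to that number when the same geometries are handed to another functional or placed in a continuum solvent?

Convention before any energy: barriers are counted from the separated molecules; unless something else is named they are given in electronic energy, in the gas phase, at ωB97M-V/def2-TZVP//B3LYP-D3(BJ)/def2-SVP. For the reference value, the calculation finds a barrier in electronic energy above the separated molecules at ωB97M-V/def2-TZVP//B3LYP-D3(BJ)/def2-SVP in the gas phase that comes to 18.9 kcal/mol.

Now the other levels, structures untouched. Side by side, on the geometries optimised at B3LYP-D3(BJ)/def2-SVP, the saddle point's and those of the minima on both sides, the barrier in electronic energy above the separated molecules in the gas phase comes to 13.5 kcal/mol at B3LYP-D3(BJ)/def2-SVP, 17.0 kcal/mol at PBE0-D3(BJ)/def2-TZVP, 19.0 kcal/mol at ωB97X-D/6-311+G(d,p), 21.3 kcal/mol at ωB97X-D/def2-TZVP and 18.9 kcal/mol at ωB97M-V/def2-TZVP.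

The same spread is worth writing down as shifts against the level of the geometry itself. To begin, going from B3LYP-D3(BJ)/def2-SVP to PBE0-D3(BJ)/def2-TZVP//B3LYP-D3(BJ)/def2-SVP, in electronic energy in the gas phase, raises the barrier, counted from the separated molecules, by 3.5 kcal/mol. With the Pople-type basis, going from B3LYP-D3(BJ)/def2-SVP to ωB97X-D/6-311+G(d,p)//B3LYP-D3(BJ)/def2-SVP, in electronic energy in the gas phase, raises the barrier, counted from the separated molecules, by 5.5 kcal/mol. Keeping that functional and changing the basis, going from B3LYP-D3(BJ)/def2-SVP to ωB97X-D/def2-TZVP//B3LYP-D3(BJ)/def2-SVP, in electronic energy in the gas phase, raises the barrier, counted from the separated molecules, by 7.7 kcal/mol.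

Finally the medium, with the level held at that of the geometry. For the polar solvent in the conductor-like model, going from the gas phase to a conductor-like polarizable continuum model of acetonitrile at B3LYP-D3(BJ)/def2-SVP, in electronic energy, raises the barrier, counted from the separated molecules, by 1.9 kcal/mol. Swapping the solvent model, going from the gas phase to the SMD (solvation model based on density) continuum model of acetonitrile at B3LYP-D3(BJ)/def2-SVP, in electronic energy, raises the barrier, counted from the separated molecules, by 1.8 kcal/mol. For the aromatic solvent, going from the gas phase to the SMD (solvation model based on density) continuum model of toluene at B3LYP-D3(BJ)/def2-SVP, in electronic energy, raises the barrier, counted from the separated molecules, by 1.7 kcal/mol.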